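In `C/[CH:8]=[C:9](\O)C[C:7](N)=[O:1]` the reacting atoms sit in two groups joined by one methylene carbon. C7 is the amide carbon: it carries the amino group and is doubly bonded to O1. C9 is the enol carbon that bears the hydroxyl group, and it is doubly bonded to C8, which carries a methyl group and one hydrogen. The product `C[CH:8]1[O:1][C:7]2(N)C[C:9]21O` contains two new bonds. C7-C9 forms and closes a three-membered carbon ring through the methylene carbon. C8-O1 forms and closes a four-membered ring that contains the oxygen. C9-C8 drops to a single bond, and C7-O1 drops to a single bond as well. The two rings of the product share the C7-C9 edge, with the amino group on one end of that edge and the hydroxyl group on the other.

The forecaster reasoned that a bicyclic skeleton of two small rings would lie high above the open chain, so that the barrier should be very high. It reasoned further that two double bonds adding across each other in this way would be electronically disfavoured, which should raise the barrier again and pull the two bond formations apart in time. On the sequence, the forecaster argued that C7 and C9 would stand close from the start, being separated by the methylene carbon alone, and that this closeness should outweigh the reluctance of an amide carbon to accept a new bond. C7-C9 was therefore expected to change before C8-O1, with O1 expected to swing onto C8 only once the three-membered ring was in place. The forecaster pictured a single transition state that would be followed by a long, shallow segment for the closure of the oxygen ring, so that the path would run in two stages. Since the product should lie so high, the transition state was expected to be late.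

Two conventions come before the numbers: the level is B3LYP-D3(BJ)/def2-SVP in the gas phase and the energies are given in electronic energy, unless something else is named; a barrier is counted from the minimum at the reactant end of the path. For the bonds, by bond order is meant the Wiberg bond order in the IAO basis.

What to look at near the start of the bond changes is the distance across each of the two gaps and the energy already spent: at 1% of the stretch of the path in which the bonds change the electronic energy at B3LYP-D3(BJ)/def2-SVP in the gas phase is 43.1 kcal/mol above the minimum at the reactant end of the path, with C7-C9 at 2.27 Å (bond order 0.02), C8-O1 at 2.13 Å (0.09). The four reacting atoms form a four-membered ring at the transition state. The top of the path is a barrier of 78.3 kcal/mol in electronic energy above the minimum at the reactant end of the path at B3LYP-D3(BJ)/def2-SVP in the gas phase, and the single-point refinement on the same geometry yields a barrier of 77.7 kcal/mol in electronic energy above the minimum at the reactant end of the path at ωB97M-V/def2-TZVP//B3LYP-D3(BJ)/def2-SVP in the gas phase. Regarding this height, the blind forecast of 65.0 kcal/mol for the barrier in electronic energy above the minimum at the reactant end of the path at B3LYP-D3(BJ)/def2-SVP in the gas phase came out 13.3 kcal/mol too low. The blind forecast that the transition state would be late holds: judged by how far the bond changes have come, the transition state is late.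

Beyond the top, the thing to watch is the same pair of gaps close to the product end: at 96% of the stretch of the path in which the bonds change the electronic energy at B3LYP-D3(BJ)/def2-SVP in the gas phase is 64.1 kcal/mol above the minimum at the reactant end of the path, with C7-C9 at 1.66 Å (bond order 0.77), C8-O1 at 1.46 Å (0.90). As to the sequence of the two closures, the blind forecast that C7-C9 would change before C8-O1 along the path does not hold: along the path C7-C9 lags behind C8-O1. On the form of the path as a whole, the forecast that the path would run in two stages does not hold: along the path the bonds change in one stage.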